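Let us start with what is drawn on the board, the ethyl member as a labelled reaction: `CC[N:6]=[N+:8]=[N-:3].C/[CH:5]=[CH:7]/[N+](=O)[O-]>>CC[N:6]1[N:8]=[N:3][C@@H:5](C)[C@@H:7]1[N+](=O)[O-]`. The ethyl group sits on N6, at one end of the azide, and N3 is the other end. On the alkene, C7 carries the nitro group and C5 carries a methyl group. Two bonds form, N6-C7 and N3-C5, and the product `CC[N:6]1[N:8]=[N:3][C@@H:5](C)[C@@H:7]1[N+](=O)[O-]` has a ring of five atoms. The other member starts from the azide `COC[N:6]=[N+:8]=[N-:3]` and the same alkene. Its methoxymethyl group stands on N6, so the change sits on an atom that gains a bond, and the oxygen stands one carbon away from N6.

What should that oxygen do? The forecaster reasoned that the barrier would depend mainly on how readily the azide passes electron density from N3 into C5. It reasoned that an ethyl group would raise that ability slightly. The forecaster expected the oxygen to pull electron density through the methylene and weaken the whole azide unit as a donor. The forecaster concluded that the ethyl member would have the lower barrier. It expected the gap to be small, since the effect would have to pass through a saturated carbon.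

Energies are given in electronic energy at ωB97M-V/def2-TZVP//B3LYP-D3(BJ)/def2-SVP in the gas phase and a barrier is counted from the separated molecules, unless something else is named. The blind forecast that the ethyl member would have the lower barrier holds: the barrier in electronic energy above the separated molecules at ωB97M-V/def2-TZVP//B3LYP-D3(BJ)/def2-SVP in the gas phase for the methoxymethyl member, 19.1 kcal/mol, is higher than that for the ethyl member, 17.4 kcal/mol. On the size of the gap, the blind forecast of 1.5 kcal/mol for the gap by which the ethyl member would lie below the other, both barriers taken in electronic energy above the separated molecules at ωB97M-V/def2-TZVP//B3LYP-D3(BJ)/def2-SVP in the gas phase, came out 0.2 kcal/mol too small, which counts as a hit. Going from one member to the other, the barrier in electronic energy above the separated molecules at ωB97M-V/def2-TZVP//B3LYP-D3(BJ)/def2-SVP in the gas phase of the ethyl member lies 1.7 kcal/mol below that of the methoxymethyl member.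

Now we look at each member's transition state. The group we changed stands on N6. The bond to ask about next is N6-C7, and we read it beside N3-C5 in each member. N3-C5 at the transition state of the ethyl member, 2.03 Å, is shorter than N6-C7, 2.12 Å, and N3-C5 at the transition state of the methoxymethyl member, 2.03 Å, is shorter than N6-C7, 2.10 Å.

Next we ask how far these bonds have come, and we need a scale for that: bond orders are Wiberg bond orders in the IAO basis, at B3LYP-D3(BJ)/def2-SVP. The two members are about the same in the N6-C7 distance, the N3-C5 distance, the share of its change in bond order that N6-C7 has made and the share of its change in bond order that N3-C5 has made, all at the transition state. Placing the saddle point on the path, the transition state is early in both members.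

We move to the closed ring at the end of the step, where the reaction energy in electronic energy between the separate, relaxed molecules of the two sides at ωB97M-V/def2-TZVP//B3LYP-D3(BJ)/def2-SVP in the gas phase for the methoxymethyl member, -33.1 kcal/mol, and that for the ethyl member, -32.7 kcal/mol, are about the same. One last look goes back to the two barriers: the barrier in electronic energy above the separated molecules at B3LYP-D3(BJ)/def2-SVP in the gas phase for the methoxymethyl member, 11.3 kcal/mol, and that for the ethyl member, 10.6 kcal/mol, are about the same.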